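The bonds to be made and broken can be read from `C#[C:2][C:4](=[O:3])[NH:9]C>>C#[C:2][O+:3]=[C-:4][NH:9]C`: O3-C2 forms and C4-C2 breaks. The steps of one class all share one pattern of changing bonds between the same elements; in this step a carbon-oxygen bond forms and a carbon-carbon bond breaks; the members are steps that start from one molecule, taken from two public data sets and computed anew. In the steps of one class the same bonds change and the same ones share an atom; the members have at most 9 non-hydrogen atoms.

The reactant is a secondary amide of propiolic acid, and none of its atoms carries a formal charge. C4 is the carbonyl carbon, with three neighbours: O3 through a double bond, and N9 and C2 through single bonds. O3 has C4 as its one neighbour. N9 bears one hydrogen and a methyl group, and it is this methylamino group that stands on C4 beside the carbonyl oxygen. C2 is the inner carbon of a terminal alkyne: a triple bond joins it to an unlabelled carbon, and that carbon bears the one alkyne hydrogen. C2 and this unlabelled carbon make up the ethynyl group, which is attached to the carbonyl carbon in the reactant.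

The product is an isomer of the reactant, with the ethynyl group on O3. O3 now has C2 and C4 as neighbours and bears a formal positive charge. C4 now has O3 and N9 as neighbours, carries no hydrogen and bears a formal negative charge. At the saddle point, C2, O3 and C4 form a ring of three atoms, and N9 lies outside that ring.

Measured from the minimum at the reactant end of the path, the two barriers share one level, B3LYP-D3(BJ)/def2-SVP, which also gave geometries and harmonic frequencies; the gas counts as ideal, 1 atm, 298.15 K; in this class one molecule passes through the saddle point. The Gibbs free energy of activation is the electronic barrier plus the changes in zero-point energy and thermal enthalpy, plus the entropy term, which is minus the temperature times the change in entropy. In free energy the barrier of this step reads 91.5 kcal/mol, in electronic energy 93.9 kcal/mol: they differ by the correction, -2.4 kcal/mol. The class is counted over 44 steps: their median correction is -2.0 kcal/mol, and four in five of them fall between -2.9 kcal/mol and -1.0 kcal/mol; the step told here lies inside that range. To estimate a further step of this class, take 2.0 kcal/mol off its electronic barrier and expect to be within 1.0 kcal/mol, as for at least four in five counted steps. Applied here the rule yields 91.9 kcal/mol, the calculation 91.5 kcal/mol; that leaves 0.4 kcal/mol, which is inside the margin.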